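Start with what sits on the reacting atoms in `N#Cc1cccc([C:2]#[N+:1][O-:7])c1.CC(=O)[C:5]#[CH:3]>>CC(=O)[c:5]1[o:7][n:1][c:2](-c2cccc(C#N)c2)[cH:3]1`. On the left, C2 carries a benzene ring with a cyano group at the meta position. C2 is bonded to N1, and N1 to O7. On the alkyne, C5 carries an acetyl group, and C3 carries a lone hydrogen. The drawing pairs the bare end C3 with C2 and the acetyl-bearing C5 with O7, so C2-C3 and O7-C5 are the two bonds that form. The product has a five-membered ring made of O7, N1, C2, C3 and C5.

As drawn, from left to right, this step is a 1,3-dipolar cycloaddition of a nitrile oxide to an alkyne.

The forecaster reasoned that the cyano-bearing ring and the acetyl group left both partners electron-poor. The frontier orbitals should then match poorly, and the barrier should come out a little above that of a plain terminal alkyne. The forecaster thought the ketone would hold the alkyne tighter and cost distortion energy. The forecaster argued that two pi bonds would give way to two sigma bonds. The new aromatic ring should add to that gain, so the step should run downhill.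

For everything below, unless the sentence names something else, read every energy as electronic energy at ωB97M-V/def2-TZVP on geometries from B3LYP-D3(BJ)/def2-SVP in the gas phase and every barrier as measured from the separated molecules. The climb to the saddle point comes to a 12.1 kcal/mol barrier in electronic energy above the separated molecules at ωB97M-V/def2-TZVP//B3LYP-D3(BJ)/def2-SVP in the gas phase. On that climb, the blind forecast of 13.0 kcal/mol for the barrier in electronic energy above the separated molecules at ωB97M-V/def2-TZVP//B3LYP-D3(BJ)/def2-SVP in the gas phase proved 0.9 kcal/mol too high, which counts as a hit.

A synthetic chemist wants to know which of several barriers to quote, so take the kinds of energy in turn. Zero-point energy comes in next: going from electronic energy to electronic energy with zero-point energy at B3LYP-D3(BJ)/def2-SVP in the gas phase moves the barrier, counted from the separated molecules, by 0.4 kcal/mol: the two values count as about the same. Enthalpy is the following stop: going from electronic energy to enthalpy at B3LYP-D3(BJ)/def2-SVP in the gas phase moves the barrier, counted from the separated molecules, by 0.2 kcal/mol: the two values count as about the same. Free energy then brings a 24.8 kcal/mol barrier in free energy (harmonic, 1 atm) above the separated molecules at ωB97M-V/def2-TZVP//B3LYP-D3(BJ)/def2-SVP in the gas phase. A second treatment of the soft vibrations arrives at a 25.9 kcal/mol barrier in free energy (low modes after Grimme, 1 atm) above the separated molecules at ωB97M-V/def2-TZVP//B3LYP-D3(BJ)/def2-SVP in the gas phase.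

The standard state of a free energy for dissolved molecules is the reference point at which each species is counted: unit molar concentration, in place of a fixed gas pressure. The harmonic route then stands at a 22.9 kcal/mol barrier in free energy (harmonic, 1 M) above the separated molecules at ωB97M-V/def2-TZVP//B3LYP-D3(BJ)/def2-SVP in the gas phase. The route with the soft vibrations treated separately ends at a 24.0 kcal/mol barrier in free energy (low modes after Grimme, 1 M) above the separated molecules at ωB97M-V/def2-TZVP//B3LYP-D3(BJ)/def2-SVP in the gas phase.

Past the saddle point lies the product. The path ends with a reaction energy of -81.2 kcal/mol in electronic energy between the minima at the two ends of the path at ωB97M-V/def2-TZVP//B3LYP-D3(BJ)/def2-SVP in the gas phase. A second method reports a reaction energy of -75.7 kcal/mol in electronic energy between the minima at the two ends of the path at B3LYP-D3(BJ)/def2-SVP in the gas phase. The full separation of both sides gives a reaction energy of -88.9 kcal/mol in electronic energy between the separate, relaxed molecules of the two sides at ωB97M-V/def2-TZVP//B3LYP-D3(BJ)/def2-SVP in the gas phase. The blind forecast of -66.0 kcal/mol for the reaction energy in electronic energy between the separate, relaxed molecules of the two sides at ωB97M-V/def2-TZVP//B3LYP-D3(BJ)/def2-SVP in the gas phase proved 22.9 kcal/mol too high.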